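Which groups sit on the reacting atoms in `CC(=O)[N-:4]/[N+:1](C)=[N:2]/C.C=CC[CH:7]=[CH2:8]>>C=CC[C@@H:7]1[N:2](C)[N:1](C)[N:4](C(C)=O)[CH2:8]1`? The step drawn here, read from left to right, is a 1,3-dipolar cycloaddition of an azimine to an alkene. Take the azimine first, `CC(=O)[N-:4]/[N+:1](C)=[N:2]/C`, a chain of three nitrogens. At one end stands N4, which carries an acetyl group and the formal negative charge. The middle atom, N1, carries a methyl group and the formal positive charge, and a double bond joins it to N2. At the other end, N2 carries a methyl group of its own. Now the alkene, `C=CC[CH:7]=[CH2:8]`, a chain of five carbons with a double bond at each end. The double bond that reacts joins C7 and C8. What sits on these two atoms? C8 is a methylene end with two hydrogens, and C7 bears one hydrogen and an allyl group. Which bonds change, then? Two bonds form: N2-C7 and N4-C8. N2-N1 drops to a single bond, and C7-C8 drops to a single bond. What is new in the product, `C=CC[C@H:7]1[CH2:8][N:4](C(C)=O)[N:1](C)[N:2]1C`? It has a ring of five atoms, made of C7, C8 and the three nitrogens. N1 and N4 are now neutral, and C7 is a stereocentre. Both barriers count from the separated molecules, at B3LYP-D3(BJ)/def2-SVP, with geometries and harmonic frequencies of that level, as ideal gases at 298.15 K and 1 atm each; in this class two molecules meet at the saddle point. A Gibbs free energy of activation adds to the electronic barrier the changes in zero-point energy, thermal enthalpy and, times minus the temperature, entropy. This step's barrier goes from 2.3 kcal/mol in electronic energy to 18.7 kcal/mol in free energy: by +16.4 kcal/mol. By itself the entropy term is +15.4 kcal/mol: two molecules that moved freely are one unit at the saddle point, and that motion is now vibration. Among 198 steps of this class the correction runs from +14.1 kcal/mol to +16.4 kcal/mol in four cases of five, with +15.4 kcal/mol as its median; the step told here lies at the upper end of that range. With 15.4 kcal/mol added, the electronic barrier met the barrier in free energy within 1.3 kcal/mol in at least four of five counted steps; the same serves for a further step of the class. Applied here the rule yields 17.7 kcal/mol, the calculation 18.7 kcal/mol; that leaves 1.0 kcal/mol, which is inside the margin.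

How often such an estimate holds was counted on some computed cases of the class; for further cases it may hold less often.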